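`Cl[C:1]#[N+:4][O-:9].CN(C)C(=O)[C:8]#[N:7]`

Take the bonds that have to be made, C1-N7 and O9-C8, and find them in the reaction as drawn: `Cl[C:1]#[N+:4][O-:9].CN(C)C(=O)[C:8]#[N:7]>>CN(C)C(=O)[c:8]1[o:9][n:4][c:1](Cl)[n:7]1`. As drawn, from left to right, this step is a 1,3-dipolar cycloaddition of a nitrile oxide to a cyano group. Which bonds have to be broken? None outright, as you will see when you compare the two sides. Look at the left-hand molecule, `Cl[C:1]#[N+:4][O-:9]`. C1 carries a chlorine and is triply bonded to N4. N4 bears the formal plus charge, and O9, the terminal oxygen, bears the formal minus charge. Now the other molecule, `CN(C)C(=O)[C:8]#[N:7]`. Its cyano group is the triple bond N7-C8, and C8 carries the carbonyl carbon of a dimethylamide group. What stands on the right? You find `CN(C)C(=O)[c:8]1[o:9][n:4][c:1](Cl)[n:7]1`, a neutral molecule with a five-membered ring that runs O9, N4, C1, N7, C8. Draw that ring with alternating bonds and you can read off the two former triple bonds: C1-N4 drops to a double bond, and so does N7-C8. The formal charges on N4 and O9 are gone. No structure was relaxed in a solvent model: each such model acts on the gas-phase geometries as they are; all barriers rest on electronic energies from B3LYP-D3(BJ)/def2-SVP; the zero of every barrier is the separated molecules. In the gas phase this step's barrier is 5.1 kcal/mol; in a conductor-like polarizable continuum model of toluene it is 7.0 kcal/mol: a change of +1.9 kcal/mol. Among the steps counted for the class, 66 in all, the barrier shifts by a median of +2.0 kcal/mol, in eight of ten steps by +1.4 kcal/mol to +2.7 kcal/mol; this step belongs to those counted and lies within that span. Should a further step of the class come up, add 2.0 kcal/mol to the value in the gas phase, and the result estimates that step's barrier in the conductor-like model of toluene, in most cases within 0.7 kcal/mol, the span's greatest distance from the median; what the margin covers is the shift's spread among the counted steps, not a model's error. This step's barrier by the rule is 5.1 kcal/mol plus 2.0 kcal/mol, which is 7.1 kcal/mol; the barrier computed in the conductor-like model of toluene is 7.0 kcal/mol, a distance of 0.1 kcal/mol, inside the margin; without the 2.0 kcal/mol of the rule the gap is 1.9 kcal/mol.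

How often such an estimate holds was counted on some computed cases of the class; for further cases it may hold less often.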